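In `C/[N:1]=[C:7](\C)[O:9][c:3]1ccccc1-c1ccoc1>>C[N:1]([C:7](C)=[O:9])[c:3]1ccccc1-c1ccoc1` the bond to make is C3-N1 and the bond to break is C3-O9: the aryl ring leaves oxygen O9 and lands, through that same carbon C3, on nitrogen N1. In the same step C7-N1 drops to a single bond and O9-C7 rises to a double bond. The starting molecule is an imidate, built around the carbon C7. That carbon carries a methyl group, a single bond to O9 and a double bond to N1. Besides C7, nitrogen N1 carries one methyl group of its own. Oxygen O9 links C7 to the benzene ring at C3. One ring carbon next to C3 bears a furan ring, joined through a furan carbon that stands one atom away from the furan oxygen. The other ring carbon next to C3 carries a hydrogen. The product is a tertiary amide, with C3 now bearing nitrogen, N1 bearing three carbons, and O9 bearing C7 alone as a carbonyl oxygen. The numbers of 36 reactions of our own computing, each, as drawn, a Chapman rearrangement, stand together on a card (a summary in numbers, counted over reactions of one class) of this reaction's class; without exception they start from an aryl or pyridin-2-yl N-methylimidate, a phenyl acetimidate with an aryl or furyl group on nitrogen, or phenyl N-(3-methoxyphenyl)formimidate, with a second aromatic ring on the imidoyl carbon, on the ring that shifts or on nitrogen. Electronic energies throughout, at ωB97M-V/def2-TZVP//B3LYP-D3(BJ)/def2-SVP in the gas phase; barriers are measured from the minimum at the reactant end of the path. From 39.4 kcal/mol to 44.5 kcal/mol run the middle eight tenths of the card's barriers; the median of all is 41.0 kcal/mol. For a member left out, the estimate by the others' median lies 1.8 kcal/mol from its calculated barrier on the mean; it comes within two kcal/mol for 53% of the members. The estimate for this reaction is 41.2 kcal/mol: the median of the members beside it. Calculated, this reaction's barrier is 40.5 kcal/mol. The range of eight in ten of the card's barriers has this one inside it. The estimate came out 0.7 kcal/mol too high, a miss smaller than the card's mean error of 1.8 kcal/mol. At the saddle point, eight of ten of the card's reactions show C3-N1 at 1.81 Å to 1.89 Å; estimate 1.84 Å, calculation 1.82 Å; eight of ten of the card's reactions show C3-O9 at 1.69 Å to 1.79 Å; estimate 1.71 Å, calculation 1.70 Å.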